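`C[C:7](=[O:9])[C:2](C1CCCC1)=[C:6]=[O:8].C[C:4]#[CH:10]`

An acetyl group and a cyclopentyl group sit on C2, the ketene carbon of `C[C:7](=[O:9])[C:2](C1CCCC1)=[C:6]=[O:8]`, and a methyl group sits on C4 of the propyne `C[C:4]#[CH:10]`, whose other alkyne carbon, C10, bears hydrogen. The reaction as drawn is `C[C:7](=[O:9])[C:2](C1CCCC1)=[C:6]=[O:8].C[C:4]#[CH:10]>>C[c:7]1[o:9][c:4](C)[cH:10][c:6](=[O:8])[c:2]1C1CCCC1`. As drawn, from left to right, this step is a [4+2] cycloaddition of an alpha-oxoketene with an alkyne to a 4H-pyran-4-one.

In the ketene unit, C2 is doubly bonded to C6, and C6 is doubly bonded to O8. C6 bears no other substituent. The acetyl group joins C2 through its carbonyl carbon C7, which carries a methyl group and is doubly bonded to O9. The atoms O9, C7, C2 and C6 thus form a chain of four, with the single bond C7-C2 between two double bonds, and O9 and C6 stand at its two ends. These ends meet the two carbons of the alkyne: O9 binds C4, the carbon with the methyl group, and C6 binds C10, the carbon with the hydrogen. Two bonds form, O9-C4 and C6-C10, and no bond breaks. Along the chain, the double and single bonds change places: O9-C7 drops to a single bond, C2-C6 drops to a single bond, and C7-C2 rises to a double bond. The triple bond C4-C10 drops to a double bond. New in the product is a six-membered ring containing O9 as its one oxygen atom. Methyl groups stand on C4 and C7 on either side of O9, C2 keeps its cyclopentyl group, C10 keeps its hydrogen, and C6 bears O8 as a carbonyl oxygen outside the ring.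

Both barriers are electronic energies in the gas phase, counted from the separated molecules, on geometries from B3LYP-D3(BJ)/def2-SVP. -1.5 kcal/mol: by so much this step's barrier moves from M06-2X/def2-TZVP, 24.3 kcal/mol, to ωB97M-V/def2-TZVP, 22.8 kcal/mol. Eight of ten of the 47 steps of its class computed alike show a move between -1.6 kcal/mol and -0.2 kcal/mol, with a median of -0.8 kcal/mol: this step lies inside that span. For a next step of this class computed alike: add the class's median to the barrier at M06-2X/def2-TZVP and allow for 0.8 kcal/mol: so near the sum came to the barrier at ωB97M-V/def2-TZVP in eight of ten or more of these steps. Held against this step: the sum, 23.5 kcal/mol, lies 0.7 kcal/mol from the barrier at ωB97M-V/def2-TZVP, 22.8 kcal/mol: inside the allowance.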